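When boron moves from one end of a three-carbon chain to the other, what does the group on the receiving carbon do to the barrier? The reaction as drawn for the trifluoromethoxy member is `CC[B:6](CC)[CH2:8]/[CH:9]=[CH:4]/OC(F)(F)F>>CC[B:6](CC)[C@@H:4](OC(F)(F)F)[CH:9]=[CH2:8]`, and the fluoro member begins from `CC[B:6](CC)[CH2:8]/[CH:9]=[CH:4]/F` and runs the same way. In each, B6 carries two ethyl groups and is bonded to C8, while C9 and C4 share the double bond. B6-C4 forms and B6-C8 breaks in the same step; C8-C9 rises to a double bond and C9-C4 drops to a single bond. The one change lies on C4, an atom that gains a bond to boron: in one member it bears the trifluoromethoxy group, attached through oxygen, and in the other a single fluorine atom. B6, C8, C9 and the ethyl groups are the same in both.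

How high is the barrier in each member, and what separates the two? Unless something else is named, an energy here is an electronic energy at ωB97M-V/def2-TZVP on geometries from B3LYP-D3(BJ)/def2-SVP in the gas phase, and a barrier is counted from the reactant at its lowest located minimum. From the trifluoromethoxy member to the fluoro member the barrier in electronic energy above the reactant at its lowest located minimum at ωB97M-V/def2-TZVP//B3LYP-D3(BJ)/def2-SVP in the gas phase goes up by 2.1 kcal/mol, from 12.7 kcal/mol to 14.8 kcal/mol.

Attention now turns to the saddle point of each member. Charges are IAO charges and bond orders are Wiberg bond orders in the IAO basis, at B3LYP-D3(BJ)/def2-SVP. The group stands on C4, and the bond to ask about next is B6-C4, the one that forms at that carbon. How does it stand against B6-C8, the bond being lost at the other end of the chain? At the transition state of the trifluoromethoxy member, B6-C4 is further along than B6-C8, and at the transition state of the fluoro member, B6-C8 is less advanced than B6-C4. Where does each transition state lie along the path? The transition state is central in both members. Which measures at the saddle point set the two members apart, and which do not? The two members are about the same in the mean share of their change in bond order that the two forming and breaking bonds have made, the charge on B6, the charge on C8 and the synchronicity, all at the transition state. The atom carrying the varied group remains. What charge sits on C4 at the saddle point of each member? The charge on C4 at the transition state of the fluoro member, 0.11 e, is more positive than that at the transition state of the trifluoromethoxy member, 0.00 e.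

The step ends with boron and the varied group both on C4 and a methylene end at C8, in `C=C[C@H](OC(F)(F)F)B(CC)CC` and `C=C[C@H](F)B(CC)CC`. What separates the two sides of the step in each member? The reaction energy in electronic energy between the separate, relaxed molecules of the two sides at ωB97M-V/def2-TZVP//B3LYP-D3(BJ)/def2-SVP in the gas phase for the fluoro member, 1.5 kcal/mol, is higher than that for the trifluoromethoxy member, 0.1 kcal/mol. Is the difference in barrier tied to the level of theory? The barrier in electronic energy above the reactant at its lowest located minimum at B3LYP-D3(BJ)/def2-SVP in the gas phase for the trifluoromethoxy member, 14.5 kcal/mol, is lower than that for the fluoro member, 16.5 kcal/mol.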